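Begin with the single change: where one structure carries a 3-chlorophenyl group, the other carries a methoxy group. Everything else is identical, as you can check. Here is the 3-chlorophenyl member: `CC(C)(c1cccc(Cl)c1)[C:9]#[CH:1].C[S:4][OH:3]>>CC(C)(c1cccc(Cl)c1)/[CH:9]=[CH:1]/[S@:4](C)=[O:3]`. And here is the methoxy member: `COC(C)(C)[C:9]#[CH:1].C[S:4][OH:3]>>COC(C)(C)/[CH:9]=[CH:1]/[S@@:4](C)=[O:3]`.

What happens in both? A terminal alkyne, with its triple bond between C1 and C9, meets the small partner `C[S:4][OH:3]`. That partner has a methyl group on S4 and the hydrogen H3 on O3. Three bonds are drawn as changing in this one step: C9-H3 forms, C1-S4 forms and O3-H3 breaks.

Where does the changed group sit? Look along the chain from C9. The neighbouring carbon bears two methyl groups and the varied group, so the group stands next to a reacting atom and is bonded to no reacting atom itself.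

That leaves you with three questions. Does the group alter the barrier? Does it alter the transition state? Does it alter where the step ends?

How high is the barrier, then? Here the level is ωB97M-V/def2-TZVP//B3LYP-D3(BJ)/def2-SVP in the gas phase, energies are told in electronic energy and a barrier is measured from the separated molecules, save where something else is named. In the calculation, from the 3-chlorophenyl member to the methoxy member the barrier in electronic energy above the separated molecules at ωB97M-V/def2-TZVP//B3LYP-D3(BJ)/def2-SVP in the gas phase goes down by 1.3 kcal/mol, from 14.7 kcal/mol to 13.4 kcal/mol.

Now look at each transition state in turn. Bond orders are Wiberg bond orders in the IAO basis, at B3LYP-D3(BJ)/def2-SVP. The group stands next to C9, and C9 receives H3. The bonds to ask about now are C9-H3 and O3-H3. How do they compare in the 3-chlorophenyl member? O3-H3 and C9-H3 are about equally far along at the transition state of the 3-chlorophenyl member. And in the methoxy member? O3-H3 and C9-H3 are about equally far along at the transition state of the methoxy member.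

Put the two members side by side, with C1-S4 in view as well, and the two members are about the same in the C9-H3 distance, the C1-S4 distance, the O3-H3 distance, the mean share of their change in bond order that the three forming and breaking bonds have made and the synchronicity, all at the transition state.

Where does the step end? The drawn product has S4 on C1, O3 on S4 and the former H3 on C9. The calculation finds that the reaction energy in electronic energy between the separate, relaxed molecules of the two sides at ωB97M-V/def2-TZVP//B3LYP-D3(BJ)/def2-SVP in the gas phase for the 3-chlorophenyl member, -31.3 kcal/mol, and that for the methoxy member, -32.1 kcal/mol, are about the same.

Finally, what about the level on which the geometries were found? Set the two barrier statements beside each other and judge for yourself: in the calculation, the barrier in electronic energy above the separated molecules at B3LYP-D3(BJ)/def2-SVP in the gas phase for the 3-chlorophenyl member, 8.5 kcal/mol, and that for the methoxy member, 7.6 kcal/mol, are about the same.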